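Question: for the ring closure `C/[CH:5]=[C:1](/O)[CH:8]=[C:3]=O>>C[C@H:5]1[C:3](=O)[CH:8]=[C:1]1O`, how high is the barrier, how long is the new bond at the saddle point, and where along the path does that saddle point lie?

The forecaster could see the two drawn structures, the bonds that change, and the level and medium asked for. No energy, length or bond order of the calculation was available to it. From the drawings anyone can read the following. The reactant `C/[CH:5]=[C:1](/O)[CH:8]=[C:3]=O` is an open chain in which C5 carries a methyl group, C1 carries a hydroxy group, and C3 is the middle carbon of the cumulated unit at the other end. In the product `C[C@H:5]1[C:3](=O)[CH:8]=[C:1]1O` the atoms C5, C1, C8 and C3 make up a ring of four. C5-C3 forms. C1-C5 drops to a single bond. C1-C8 rises to a double bond. C8-C3 drops to a single bond. C3 keeps its oxygen as the carbonyl group of the ring.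

On the barrier, the forecaster reasoned that the open chain is a comfortable species and that closing it to a small ring should be costly. It reasoned that the hydroxy group on C1 would stabilize the open form somewhat and should make closure a little harder. The methyl group on C5 was expected to change almost nothing. The forecaster held that the electrophilic character of C3 would keep the barrier from becoming prohibitive. On the geometry, the forecaster pictured the new bond as still long at the saddle point, and it expected a value roughly midway between a contact of unbonded atoms and a full single bond. On the position, the forecaster assumed a reaction energy close to zero or slightly positive, so it expected a saddle point that would be neither early nor late.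

Now the calculation, starting with the geometry. It finds that the path has a single stage, and the saddle point has a single imaginary frequency of 483i cm-1. There the calculation gives C5-C3 measuring 2.13 Å at the transition state, against C5-C3 measuring 1.57 Å at the product end of the path.

How far has the bonding changed at that point? For what comes next, the charges are IAO charges and the bond orders are of Wiberg's kind, in the IAO basis, at B3LYP-D3(BJ)/def2-SVP. The calculation gives a C5-C3 bond order of 0.40 at the transition state, and C5-C3 stands at 41% of its change in bond order. The three other ring bonds show a C1-C5 bond order of 1.29, a C1-C8 bond order of 1.28 and a C8-C3 bond order of 1.38. The two ends that join can be followed by their charges. The calculation gives a charge of -0.21 e on C5 at the reactant end of the path and a charge of 0.44 e on C3. At the saddle point it gives a charge of -0.24 e on C5 at the transition state and a charge of 0.40 e on C3.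

The energies remain. As a convention, what follows is electronic energy at ωB97M-V/def2-TZVP on geometries from B3LYP-D3(BJ)/def2-SVP in the gas phase wherever nothing else is named, with each barrier counted from the minimum at the reactant end of the path. By the calculation, on this one geometry the barrier in electronic energy above the minimum at the reactant end of the path in the gas phase comes to 21.8 kcal/mol at B3LYP-D3(BJ)/def2-SVP, 25.1 kcal/mol at M06-2X/def2-TZVP and 23.7 kcal/mol at ωB97M-V/def2-TZVP. For the whole step the calculation gives a reaction energy of -5.5 kcal/mol in electronic energy between the minima at the two ends of the path at ωB97M-V/def2-TZVP//B3LYP-D3(BJ)/def2-SVP in the gas phase. At this level the reaction energy lies below the forecaster's guess of close to zero or slightly positive.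

The verdicts go item by item. On the height: the blind forecast of 27.0 kcal/mol for the barrier in electronic energy above the minimum at the reactant end of the path at ωB97M-V/def2-TZVP//B3LYP-D3(BJ)/def2-SVP in the gas phase came out 3.3 kcal/mol too high. On the new bond: the blind forecast of 2.15 Å for C5-C3 at the transition state came out 0.02 Å too long, which counts as a hit. On the place along the path: the blind forecast that the transition state would be central holds: the saddle point is central.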